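Let us begin with what the forecaster could see, and what it could not. It had the drawn structures, the bonds that change and the question in front of it, and it had no number from the calculation, neither an energy nor a length. We put the same thing on the board: `CC/[N+:7]([O-:4])=[CH:3]/c1ccccc1.CS[C:6]#[CH:2]>>CC[N:7]1[O:4][CH:2]=[C:6](SC)[C@@H:3]1c1ccccc1`.

As drawn, from left to right, this step is a 1,3-dipolar cycloaddition of a nitrone to an alkyne.

Partner A is `CC/[N+:7]([O-:4])=[CH:3]/c1ccccc1`, which bears C3, O4 and N7, and partner B is `[CH:2]#[C:6]SC`, which bears C2 and C6.

Let us read the drawing slowly, atom by atom. In partner A, N7 carries an ethyl group, is double-bonded to C3 and is single-bonded to O4; N7 has a formal positive charge and O4 a formal negative one. C3 bears a phenyl group and one hydrogen. In partner B, C6 and C2 share a triple bond; C6 bears a methylthio group and C2 bears a hydrogen. On the right of the arrow we find a ring of five atoms, running N7, O4, C2, C6, C3 and back to N7. Two bonds form to make it, C3-C6 and O4-C2. C3-N7 drops to a single bond, and C6-C2 stands as the double bond of the ring. The formal charges are gone.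

Now the forecaster's reasoning, told as it ran. The forecaster reasoned that an alkyne would be a poorer partner than an alkene for a nitrone, because its triple bond would have to bend. The forecaster judged that this bending would push the barrier upward. It assumed that the phenyl group on C3 and the ethyl group on N7 would stand close around the C3-C6 contact. From the structures one would then expect that contact to stay longer than O4-C2 at the saddle point. The forecaster concluded that both new bonds would be partly made in a central transition state, roughly midway between reactants and product.

That is the whole of the forecast, and we can now go to the calculation, one question at a time. The path runs in one stage.

We start with distances, which are what a ruler on the model would give us. How wide is the gap between the nitrone carbon and the sulfur-bearing carbon at the saddle point? The optimised structure has C3-C6 at 2.27 Å at the transition state. The forecast of 2.28 Å for C3-C6 is 0.01 Å longer than the calculated value and counts as a hit.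

Then we go to the other gap, between the oxygen and the terminal carbon. There the structure shows O4-C2 at 1.96 Å. The forecast of 2.15 Å for O4-C2 is 0.19 Å longer than the calculated value. For a sense of scale, the path ends with C3-C6 at 1.52 Å at the product end of the path and O4-C2 at 1.36 Å.

A ruler gives us distances, and the next question concerns the bonding itself. The bond orders are of Wiberg's kind, in the IAO basis and the charges are IAO charges, at B3LYP-D3(BJ)/def2-SVP. The two new contacts carry a C3-C6 bond order of 0.30 at the transition state and an O4-C2 bond order of 0.40. The old framework keeps a C3-N7 bond order of 1.36, a C6-C2 bond order of 2.34 and an N7-O4 bond order of 1.19.

How far has each forming bond travelled from where it started? C3-C6 has made 30% of its change in bond order, and O4-C2 has made 37% of its change in bond order. The two forming bonds have made 34% of their change in bond order on average, with a synchronicity of 0.89 at the transition state for the pair. Where on the path does that leave the saddle point? The blind forecast that the transition state would be central does not hold: the saddle point is early.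

We can also count the charge on each partner. Partner A has given up 0.08 e of charge at the transition state, and partner B has taken up 0.08 e of charge at the transition state.

That leaves the energy, which we have kept for the end of the board, and we fix our terms for it. The setting, unless another is named: electronic energy, ωB97M-V/def2-TZVP//B3LYP-D3(BJ)/def2-SVP, the gas phase, with a barrier measured from the separated molecules.

We begin with the whole step, from the two separate molecules to the ring. The computed path arrives at a reaction energy that comes to -48.0 kcal/mol between the separate, relaxed molecules of the two sides, in electronic energy at ωB97M-V/def2-TZVP//B3LYP-D3(BJ)/def2-SVP in the gas phase.

Then we take the saddle point apart into its two partners, and we ask what each one costs and what they give back to each other. The 14.4 kcal/mol of electronic energy to distort partner A, the 11.7 kcal/mol of electronic energy to distort partner B and the electronic interaction energy of -16.7 kcal/mol between them add up to the barrier of 9.4 kcal/mol in electronic energy above the separated molecules at B3LYP-D3(BJ)/def2-SVP in the gas phase.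

Last comes the height of the climb itself. The calculation puts the step at a barrier of 13.9 kcal/mol above the separated molecules, in electronic energy at ωB97M-V/def2-TZVP//B3LYP-D3(BJ)/def2-SVP in the gas phase. The blind forecast of 17.0 kcal/mol for the barrier in electronic energy above the separated molecules at ωB97M-V/def2-TZVP//B3LYP-D3(BJ)/def2-SVP in the gas phase lies 3.1 kcal/mol over the calculated value.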